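A: The forecaster could see the structures, the bonds that change, the level, the medium and what was asked. It could see no number of the calculation. The step as drawn: `Clc1ccc(-c2cc([CH:6]=[O:2])c(-c3ccccc3)s2)cc1.[N:11]1([C@H]([C:10]([OH:1])=O)CCC1)[C:3]1=[CH:7]CCCC1>>C1CC[C@H](/[N+:11]1=[C:3]1/[C@@H:7](CCCC1)[C@H:6]([OH:2])c1cc(-c2ccc(cc2)Cl)sc1-c1ccccc1)[C:10]([O-:1])=O`

B: What kind of step is that?

A: The change drawn is an addition of a proline enamine to an aldehyde.

B: Read the structures for me.

A: In the reactants, C6 is the aldehyde carbon with O2 on it, and it stands on a five-membered ring that holds sulfur. C7 is doubly bonded to C3, and C3 carries N11 in the enamine. H1 sits on O1 of the carboxylic acid, whose carbon is C10. In the product, C6-C7 is a new bond, the former H1 sits on O2, and H1-O1 is lost. C3-C7 turns into a single bond, N11-C3 becomes double, and O2-C6 becomes single. N11 bears a formal plus charge and O1 a formal minus charge.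

B: What did the forecaster make of the proton?

A: The forecaster reasoned that a bare alkoxide beside an iminium would be very unfavourable in the gas phase. It concluded that the acid had to deliver its proton as the new carbon-carbon bond formed. The forecaster judged the product to be of poor stability, and it expected a fairly late transition state. The forecaster thought that O2 would become much more basic than the carboxylate as negative charge gathered there. H1 was expected to sit about equally far from both oxygens, very slightly nearer O2.

B: And the height of the barrier?

A: The forecaster thought that the sulfur ring and its aryl group would donate into the carbonyl. It expected a somewhat less electrophilic aldehyde than a simple aliphatic one. It pictured an electronic part plus a further share from soft modes lost on tightening, and it committed to one free-energy figure.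

B: Where do the numbers come from?

A: Behind coordinates and energies stands OrbMol v2 (a neural network potential). Barriers start from the complex of the two partners, in gas-phase free energy (low modes treated after Grimme, at 298 K and 1 atm), unless said otherwise. A single initial conformer underlies the barrier.

B: How high is it?

A: The calculation returns a barrier of 14.7 kcal/mol. The blind guess of 15.0 kcal/mol for the barrier proved 0.3 kcal/mol too high. The reaction itself comes with a 3.5 kcal/mol reaction energy from the first minimum to the last.

B: Now the structure of the saddle point. What about the carbon-carbon contact?

A: The geometry has C6-C7 of length 1.96 Å in the transition state, then C6-C7 measuring 1.58 Å at the path's product end. GFN2-xTB supplied the bond orders, of Wiberg's kind. The enamine part reads C6-C7 with a bond order of 0.45 at the saddle point, C3-C7 with a bond order of 1.30 and N11-C3 with a bond order of 1.40.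

B: And the carbon-oxygen bonds?

A: Those two show O2-C6 with a bond order of 1.37 and O1-C10 with a bond order of 1.26.

B: The two bonds to H1?

A: They stand at H1-O1 with a bond order of 0.60 and O2-H1 with a bond order of 0.23.

B: Give me their lengths, O1 side to begin with.

A: The optimised structures have H1-O1 of length 0.98 Å at the reactant end, then H1-O1 measuring 1.07 Å in the transition structure. The guess of 1.22 Å for H1-O1 lay 0.15 Å too long.

B: And on the O2 side?

A: Here the computed values are O2-H1 measuring 1.39 Å in the transition state, then O2-H1 measuring 0.98 Å at the product end of the path. The blind forecast of 1.19 Å for O2-H1 at the saddle turned out 0.20 Å too short. The potential stands in for ωB97M-V/def2-TZVPD. To agree with DFT on steps of this kind, the energy of the saddle point was lowered by three tenths of a kcal/mol.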